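Azide plus alkyne, notes for later use. The azide `Clc1ccc([N:5]=[N+:9]=[N-:7])cc1` has three nitrogens in a row. N5 carries the aryl ring, a phenyl with chlorine para to the azide, N9 is the middle nitrogen with the formal plus charge, and N7 is the terminal nitrogen with the formal minus charge and no substituent. The alkyne `FC(F)(F)C[C:1]#[CH:6]` has two different ends. C6 is the terminal carbon and carries hydrogen, while C1 carries a methylene, and that methylene carries the trifluoromethyl group. So the fluorines sit on neither reacting carbon: the methylene stands between C1 and the trifluoromethyl group. The chlorine and the aryl ring belong to the azide side, the fluorines to the alkyne side.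

Written out, the step is `Clc1ccc([N:5]=[N+:9]=[N-:7])cc1.FC(F)(F)C[C:1]#[CH:6]>>FC(F)(F)C[c:1]1[n:7][n:9][n:5](-c2ccc(Cl)cc2)[cH:6]1`.

As drawn, from left to right, this step is a 1,3-dipolar cycloaddition of an azide to an alkyne.

Reading across the arrow, two bonds form: N5-C6 and N7-C1. The product ring is five-membered. Note the pairing in this drawing: N5, with the aryl ring, is joined to C6, with the hydrogen, and the bare N7 is joined to C1, with the methylene. Going round the ring from C1, the atoms run N7, N9, N5, C6. C6-C1, drawn as a triple bond in the alkyne, is a ring bond in the product, and N9-N7 is a ring bond too.

Now the path itself. The setting, unless another is named: electronic energy, B3LYP-D3(BJ)/def2-SVP, the gas phase, with a barrier measured from the complex of the two partners. Also, by bond order is meant the Wiberg bond order in the IAO basis, by charge the IAO charge. Along the path the bonds change in one stage.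

The atoms to watch are the two pairs that have to close for the ring to exist. Look at N5-C6 and N7-C1: at 1% of the stretch of the path in which the bonds change, the electronic energy at B3LYP-D3(BJ)/def2-SVP in the gas phase is 14.0 kcal/mol above the complex of the two partners, with N5-C6 at 2.47 Å (bond order 0.07), N7-C1 at 2.54 Å (0.06).

Where does the transition state lie? The transition state lies at 31% of the stretch of the path in which the bonds change.

How high is it? The climb comes out as a barrier that comes to 19.8 kcal/mol above the complex of the two partners, in electronic energy at B3LYP-D3(BJ)/def2-SVP in the gas phase. Beside it stands a barrier that comes to 23.6 kcal/mol above the complex of the two partners, in electronic energy at ωB97M-V/def2-TZVP//B3LYP-D3(BJ)/def2-SVP in the gas phase.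

How far have the two forming bonds come at that saddle point? The two forming bonds have made 22% of their change in bond order at the transition state, on average: by that measure (under 40% early, over 60% late) it is early; where it lies on the way, in per cent of the stretch, is another measure.

Then N5-C6 and N7-C1 again: at 51% of the stretch of the path in which the bonds change, the electronic energy at B3LYP-D3(BJ)/def2-SVP in the gas phase is 13.7 kcal/mol above the complex of the two partners, with N5-C6 at 2.00 Å (bond order 0.54), N7-C1 at 1.91 Å (0.60).

The path goes on beyond the point at 51% of that stretch: the energy there is still 81.0 kcal/mol above the minimum at the product end of the path. For the whole step the calculation finds a -67.3 kcal/mol reaction energy between the minima at the two ends of the path, in electronic energy at B3LYP-D3(BJ)/def2-SVP in the gas phase.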